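`CO[C@H:3]1[CH:6]=[C:4](C[Si](C)(C)C)[C:8]1=O>>CO/[CH:3]=[CH:6]\[C:4](C[Si](C)(C)C)=[C:8]=O`

`CO[C@H:3]1[CH:6]=[C:4](C=O)[C:8]1=O>>CO/[CH:3]=[CH:6]\[C:4](C=O)=[C:8]=O`

Read from left to right, both reactions drawn here are of one class: each is an electrocyclic ring opening of a cyclobutenone to a vinylketene.

The single change between the two structures lies on C4: the (trimethylsilyl)methyl member bears there a methylene carbon linked to a silicon atom with three methyl groups, and the formyl member bears an aldehyde carbon with its oxygen and hydrogen. The rest of the two reactants is identical. Each reactant holds a four-membered all-carbon ring with a ring ketone, a ring double bond and a methoxy group. The ring runs through C3, C6, C4 and C8 and back to C3. C8 is the ketone carbon, C3 is a stereocentre carrying the methoxy group and a hydrogen, C6 carries a hydrogen, and C4-C6 is the ring double bond. In both members C8-C3 breaks and the ring opens. C4-C6 drops to a single bond, C6-C3 rises to a double bond, and C8-C4 rises to a double bond. C4 loses no bond; it stands next to C8, one end of the breaking bond, and across the ring from C3, the other end. Each product is an open-chain vinylketene: C8 and its oxygen form the ketene end, C4 carries the varied group and the C6-C3 vinyl unit, and the methoxy group remains on C3.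

No lower barrier is named where the two lie within 1.0 kcal/mol; the barriers are told in electronic energy, in the gas phase; either member's barrier starts from the reactant at its lowest located minimum; each structure is the one optimised at B3LYP-D3(BJ)/def2-SVP, whatever the level of its energy.

For the (trimethylsilyl)methyl member the barrier at B3LYP/def2-SVP is 36.4 kcal/mol, for the formyl member it is 29.0 kcal/mol: the formyl member has the lower one, by 7.4 kcal/mol.

At B3LYP-D3(BJ)/def2-SVP the calculation gives 34.9 kcal/mol for the (trimethylsilyl)methyl member and 28.5 kcal/mol for the formyl member: the formyl member has the lower one, by 6.4 kcal/mol.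

Going from B3LYP/def2-SVP to B3LYP-D3(BJ)/def2-SVP, the barrier of the (trimethylsilyl)methyl member moves by -1.5 kcal/mol, that of the formyl member by -0.5 kcal/mol: the gap (the formyl member's barrier less the (trimethylsilyl)methyl member's) goes from -7.4 kcal/mol to -6.4 kcal/mol and so moves by 1.0 kcal/mol.

Taking the counted pairs of the class together, 350 pairs of 307 reactions, 0.6 kcal/mol is the median size of a barrier's move and 0.3 kcal/mol that of a gap's; eight of ten gaps move by 0.7 kcal/mol or less; 221 of the pairs have a gap that is called at B3LYP/def2-SVP: at B3LYP-D3(BJ)/def2-SVP the order is kept in 211 of these, turned round in none and too close to call in 10; this pair is among those counted.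

As for a further pair of this class, the gap at B3LYP-D3(BJ)/def2-SVP is estimated as the gap at B3LYP/def2-SVP, plus or minus 0.7 kcal/mol in eight cases of ten; a barrier by itself moves by 0.6 kcal/mol in the median, at least twice as far as a gap (0.3 kcal/mol); these numbers are on the change of level alone, not on how true either level is.

This pair's own move of the gap, 1.0 kcal/mol, lies beyond the 0.7 kcal/mol of eight in ten; the order of the two holds, with the formyl member the lower at B3LYP/def2-SVP as at B3LYP-D3(BJ)/def2-SVP.

How often such an estimate holds was counted on some computed cases of the class; for further cases it may hold less often.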